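I start with what sits on the reacting atoms. Drawn out, the reaction is `C[S@:5](=[O:4])[S:9][CH:1](c1ccncc1)c1ccncc1>>C[S:5][OH:4].c1cc([C:1](c2ccncc2)=[S:9])ccn1`. On the left, the carbon C1 carries two pyridine rings and the hydrogen H1, and it is also bonded to the sulfur S9. S9 has one other neighbour, the sulfur S5, and S5 carries a methyl group and the oxygen O4.

The step drawn here, read from left to right, is a syn elimination of a thiosulfinate over five centres, giving a thiocarbonyl compound and a sulfenic acid.

Reading from left to right, the drawing tells me what has to change. H1-C1 breaks, H1-O4 forms and S9-S5 breaks. C1-S9 rises to a double bond in the thiocarbonyl compound, and S5-O4 drops to a single bond in the sulfenic acid. The two pyridine rings and the methyl group stay on the atoms that carry them. The hydrogen moves from carbon to oxygen inside one molecule, and H1, C1, S9, S5 and O4 make up a ring of five atoms at the transition state.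

By bond order is meant the Wiberg bond order in the IAO basis. For the energies, the level is B3LYP-D3(BJ)/def2-SVP in the gas phase and the energies are given in electronic energy, unless something else is named; a barrier is counted from the minimum at the reactant end of the path.

The atoms to look at are H1 with C1 and O4, and S9 with S5. 1% into the stretch of the path in which the bonds change, the electronic energy at B3LYP-D3(BJ)/def2-SVP in the gas phase stands at 2.9 kcal/mol above the minimum at the reactant end of the path; H1-O4 is 1.82 Å long (bond order 0.09), H1-C1 is 1.12 Å long (0.82), S9-S5 is 2.27 Å long (0.71).

Where does the transition state lie? The transition state comes at 56% of the stretch of the path in which the bonds change.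

Now the same atoms again: H1 with C1 and O4, and S9 with S5. 56% into the stretch of the path in which the bonds change, the electronic energy at B3LYP-D3(BJ)/def2-SVP in the gas phase stands at 12.6 kcal/mol above the minimum at the reactant end of the path; H1-O4 is 1.24 Å long (bond order 0.44), H1-C1 is 1.36 Å long (0.43), S9-S5 is 2.51 Å long (0.48). At 56% of that stretch the path is not yet at its end: the energy there lies 11.8 kcal/mol above the minimum at the product end of the path. The calculation finds a reaction energy in electronic energy between the minima at the two ends of the path at B3LYP-D3(BJ)/def2-SVP in the gas phase that comes to 0.8 kcal/mol.

How high is the climb? The climb comes out as a barrier in electronic energy above the minimum at the reactant end of the path at B3LYP-D3(BJ)/def2-SVP in the gas phase that comes to 12.6 kcal/mol. Beside it stands a barrier in electronic energy above the minimum at the reactant end of the path at ωB97M-V/def2-TZVP//B3LYP-D3(BJ)/def2-SVP in the gas phase that comes to 23.3 kcal/mol.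

Do H1-C1 and H1-O4 change together or one after the other? Along the path H1-C1 and H1-O4 change together. And S9-S5, the bond that joins the two sulfurs? Along the path H1-O4 and S9-S5 change together, and along the path H1-C1 and S9-S5 change together.

Where does each of the three stand at the midpoint of its change? H1-C1 reaches half of its change at 55% of the stretch of the path in which the bonds change, H1-O4 reaches half of its change at 56% of that stretch, and S9-S5 reaches half of its change at 58% of that stretch.

Of the two bonds at H1, which has come further at the transition state? H1-C1 and H1-O4 are about equally far along at the transition state. How far have all three bonds come at the transition state? The three forming and breaking bonds have made 48% of their change in bond order at the transition state, on average: by that measure (under 40% early, over 60% late) it is central; where it lies on the way, in per cent of the stretch, is another measure.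

The path has a single stage. Oxidised sulfur needs a larger basis than def2-SVP. On the same geometries the more reliable ωB97M-V/def2-TZVP gives this step a reaction energy of +13.1 kcal/mol.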